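Start with what is drawn. In `[CH-:9]=[N+:2]=[CH2:6]` the central nitrogen N2 carries the positive charge and holds two carbon ends by double bonds: C9, which has a single hydrogen and the negative charge, and C6, a methylene end. The partner is ethane, `C[CH3:4]`, in which C4 bears a methyl group and the hydrogen H4. Nothing else sits on or next to the reacting atoms: only carbon, hydrogen and the one nitrogen.

The product `C[CH2:4][CH2:6][N:2]=[CH2:9]` tells which bonds must change. C4-H4 breaks. C9-H4 forms, and C9 ends as the methylene carbon of a carbon-nitrogen double bond. C4-C6 forms, and this joins the ethyl group to the former methylene end. C6-N2 drops to a single bond. The formal charges of the starting ylide are gone in the product. All of this happens in the same step, at a plain alkane carbon-hydrogen bond.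

How high is the climb to the saddle point of such an insertion? And how far does the answer depend on the level that is asked? One convention is needed to begin: what follows is electronic energy at B3LYP-D3(BJ)/def2-SVP in the gas phase wherever nothing else is named, with each barrier counted from the separated molecules.

With the geometry's own level, the calculation finds a 39.3 kcal/mol barrier in electronic energy above the separated molecules at B3LYP-D3(BJ)/def2-SVP in the gas phase.

Next comes the same functional and basis set with the D3(BJ) term left off, as a single point; the result is a 43.6 kcal/mol barrier in electronic energy above the separated molecules at B3LYP/def2-SVP//B3LYP-D3(BJ)/def2-SVP in the gas phase. Set against the geometry's own level, going from B3LYP-D3(BJ)/def2-SVP to B3LYP/def2-SVP//B3LYP-D3(BJ)/def2-SVP, in electronic energy in the gas phase, raises the barrier, counted from the separated molecules, by 4.3 kcal/mol.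

The remaining level differs in functional and in basis set alike, and its single points yield a 41.9 kcal/mol barrier in electronic energy above the separated molecules at ωB97M-V/def2-TZVP//B3LYP-D3(BJ)/def2-SVP in the gas phase. For this last pair, going from B3LYP-D3(BJ)/def2-SVP to ωB97M-V/def2-TZVP//B3LYP-D3(BJ)/def2-SVP, in electronic energy in the gas phase, raises the barrier, counted from the separated molecules, by 2.6 kcal/mol.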